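`CC(=O)[C@H:6]1C[CH:9]=[CH:3][CH:2]=[CH:7]1`

Look at what sits around the carbon labelled C6 in this reaction, and you find an acetyl group, the hydrogen H6, a ring methylene on one side and the alkene carbon C7 on the other: `CC(=O)[C@H:6]1C[CH:9]=[CH:3][CH:2]=[CH:7]1>>CC(=O)[C:6]1=[CH:7][CH:2]=[CH:3][CH2:9]C1`. The step drawn here, read from left to right, is a [1,5]-sigmatropic hydrogen shift.

What is the reactant, then? You have a six-membered carbon ring with two double bonds in it, and the acetyl group stands on one of its two saturated carbons. Read the ring from C7 and you meet C7, C2, C3 and C9 in a row: C7-C2 is drawn double, C2-C3 single and C3-C9 double. C7 is bonded to C6. C9 is bonded to the ring methylene, and that methylene closes the ring back to C6.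

Where does the hydrogen go? H6 starts on C6 and ends on C9, so the H6-C6 bond breaks and the H6-C9 bond forms. Count along the chain C6, C7, C2, C3, C9 and you have five carbons, with H6 leaving one end and arriving at the other. The ring methylene also links C9 to C6, and none of its bonds changes.

And the double bonds? C7-C2 drops to a single bond and C3-C9 drops to a single bond, while C6-C7 rises to a double bond and C2-C3 rises to a double bond.

In the product, C6 bears the acetyl group and no hydrogen, and it stands in the new double bond to C7. C9 has become a methylene carrying the former H6. The ring stays six-membered, and neither side has a formal charge.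

Counted from the reactant at its lowest located minimum: electronic energies, gas phase, geometries from B3LYP-D3(BJ)/def2-SVP throughout. Between B3LYP/def2-SVP and B3LYP-D3(BJ)/def2-SVP this step's barrier moves by -0.2 kcal/mol: from 39.7 kcal/mol to 39.5 kcal/mol. Over 502 steps of the class, computed alike, that change has a median of -1.2 kcal/mol; its middle eight tenths run from -2.9 kcal/mol to +0.6 kcal/mol: this step lies inside that span. What to allow for on a next step of this class computed alike: 1.8 kcal/mol around the barrier at B3LYP/def2-SVP with the class's median added, as in eight of ten or more of these steps. For this step too the sum came within the allowance: 38.5 kcal/mol, 1.0 kcal/mol from its barrier at B3LYP-D3(BJ)/def2-SVP.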